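A forecaster of this step could see the drawn structures, the bonds that change and the medium, and it could see none of the calculated numbers. The step as drawn is `C(/[c:6]1[n:13][cH:11][c:7]([O:8][C:12](C)(C)[CH:10]=[CH2:1])[cH:2][cH:9]1)=C1\C(NC(=O)N1)=O>>C1(N/C(=C\[C:6]2=[CH:9][C@H:2]([CH2:1][CH:10]=[C:12](C)C)[C:7](=[O:8])[CH:11]=[N:13]2)C(=O)N1)=O`. As drawn, the step is the Claisen rearrangement of an allyl aryl ether.

In the reactant, O8 links the ring carbon C7 to C12, a carbon bearing two methyl groups and the vinyl group made of C10 and C1. C2 is a ring neighbour of C7, and the same six-membered ring holds N13. C1-C2 forms and C12-O8 breaks. In the product, C7 carries O8 as a carbonyl oxygen, C2 carries the new side chain, C10 is double-bonded to C12, C1-C10 has dropped to a single bond, and the six-membered ring is no longer aromatic.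

The forecaster reasoned from the barrier expected for a simple allyl aryl ether in the gas phase. The two methyl groups on C12 should lower that barrier appreciably. They should weaken the carbon-oxygen bond and stabilize a partial positive charge at C12. They should also favor the alkene forming between C12 and C10. The ring nitrogen and the conjugated side chain should make the ring somewhat electron-poor. That should help the aryloxy fragment leave, but it should slightly reduce the nucleophilicity of C2. The forecaster judged these ring effects to be small and nearly cancelling. The forecaster expected the tertiary center at C12 to give a more dissociative transition state, which should stretch C12-O8. The forecaster reasoned that C1-C2 should stay long since the ring would resist giving up its aromatic bonding and the allyl fragment would be only loosely attached. It expected C1-C2 to be slightly longer than C12-O8.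

Behind energies and geometries stands OrbMol v2, which is a neural network potential. For the energies below, the measure is gas-phase electronic energy, from the minimum at the start of the path.

How high is the step? The computation finds a barrier of 34.7 kcal/mol, and the blind forecast of 31.0 kcal/mol for the barrier ended up 3.7 kcal/mol too low. Next comes a reaction energy of 13.8 kcal/mol, from the first minimum to the last. The path began from a single starting conformer.

The saddle point itself comes now, atom by atom. GFN2-xTB supplied the bond orders, of Wiberg's kind. The saddle point shows a bond order of 0.33 for C1-C2 at the saddle point and a bond order of 0.22 for C12-O8. The allyl unit shows a bond order of 1.47 for C1-C10 and a bond order of 1.42 for C10-C12. The link between the ring and the oxygen atom shows a bond order of 1.49 for O8-C7. On the ring, the values include a bond order of 1.18 for C7-C2, a bond order of 1.29 for C2-C9 and a bond order of 1.13 for C7-C11. The ring also has a bond order of 1.48 for C9-C6 and a bond order of 1.64 for N13-C11.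

The distances remain. The carbon-oxygen bond that breaks shows C12-O8 of length 1.46 Å at the start of the path and a C12-O8 distance of 2.19 Å at the saddle. The guess of 2.38 Å for C12-O8 turned out 0.19 Å too long. In the product, the new carbon-carbon bond shows a C1-C2 distance of 1.57 Å at the end of the path. The optimised saddle point has a C1-C2 distance of 2.16 Å in the transition state. The guess of 2.42 Å for C1-C2 lay 0.26 Å too long. The potential imitates ωB97M-V with def2-TZVPD. The energy of the saddle point was lowered by three tenths of a kcal/mol, to match DFT on related steps.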